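How high is the barrier of this step? Turn first to the drawing: `[Rh+2:5]<-1<-2<-3<-4(<-[cH]5[cH-]4[cH]3[cH]2[cH]51)(<-[n:2]1c(-c2[cH:6]cccc2)cc2nn(cc2c1C(C)C)-c1ccccc1)[O:3]C(C(C)(C)C)=[O:1]>>[Rh+2:5]1<-2<-3<-4<-5(<-[n:2]6c(-c7cccc[c:6]71)cc1c(cn(n1)-c1ccccc1)c6C(C)C)(<-[cH]1[cH-]2[cH]5[cH]4[cH]13)<-[O:3]=C(C(C)(C)C)[OH:1]`

What happens here is a metalation of an aromatic carbon by rhodium, with the proton passed to a bound carboxylate. By the drawing, Rh5-C6 and H6-O1 form, and C6-H6 breaks. The coordinates and energies are those of the neural network potential OrbMol v2. At the start Rh5 holds cyclopentadienyl and pivalate. The pivalate holds on through O3, and its other oxygen, O1, hangs free. The ring nitrogen N2 also sits on Rh5. One carbon next to N2 bears the aryl ring, whose ortho carbon is C6, and the other carbon next to N2 bears an isopropyl group. A phenyl group sits on a nitrogen of the fused pyrazole ring. At the start C6 touches Rh5, though no bond is drawn. The system is a cation with one charge, taken without a counterion. This is one step of the cycle, from a complex taken as already formed. Opening the carboxylate chelate comes before this step and is not in the barrier.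

The forecaster saw the kind of step, the drawing and a short note on the start, and no number. It reasoned that, with pivalate held through O3 alone and C6-H6 already lying against Rh5, much of the cost of opening a site and bringing the arene up had been paid, so the barrier counted from this minimum ought to be modest. It took the pendant O1 as well placed and basic, helped by the electron-releasing tert-butyl group, and ready to swing round and take H6 as Rh5 accepted the aryl carbon. It judged that the cationic, electron-poor metal acidified C6-H6 and that the bare cyclopentadienyl ring left room while keeping the metal electrophilic. It pictured a fairly central saddle point, with the metal-carbon bond already well developed and the proton in flight toward O1. It weighed the strong metal-aryl bond and the new chelate against the loss of the anionic oxygen-metal bond, which left pivalic acid only a neutral ligand, and it allowed the isopropyl group beside N2 some strain, perhaps relieved by the reorganisation. It settled on a step mildly downhill.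

Now for what the calculation found, beginning at the metal. Rh5-C6 is 2.45 Å at the start, 2.19 Å at the saddle and 2.01 Å at the end. The guess for Rh5-C6 in the transition state, 2.16 Å, ended up 0.03 Å too short. Then follow the hydrogen. C6-H6 is 1.09 Å at the start and 1.27 Å at the saddle point. On C6-H6 at the saddle the forecaster offered 1.34 Å, which is 0.07 Å too long. At the saddle point H6-O1 is 1.38 Å, at the end 0.98 Å. The angle C6-H6-O1 measures 169° at the saddle. The other contacts on the metal complete the picture. At the start Rh5-O3 is 2.03 Å, at the saddle point 2.07 Å, at the end 2.14 Å. Rh5-N2 is 2.10 Å at the start, 2.11 Å at the transition state and 2.11 Å at the end. The angle N2-Rh5-C6 is 79° at the saddle point and 80° at the end. The angle O3-Rh5-C6 measures 100° in the transition state.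

OrbMol v2 was fitted to ωB97M-V/def2-TZVPD; a small network taught at this level on similar steps corrected its electronic energies. Electronic energies include no zero-point energy, while a hydrogen moves in this step. Barriers count from the starting minimum, as gas-phase electronic energy. The answer to the question is a saddle point 6.2 kcal/mol above the start. A single starting conformer underlies the barrier. The forecast of 8.0 kcal/mol for the barrier was 1.8 kcal/mol too high. The second minimum sits 12.4 kcal/mol below the first. The guess for end minus start, -4.0 kcal/mol, ended up 8.4 kcal/mol too high.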